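Two molecules stand on the left and one product on the right: `COC(=O)[c:9]1c(=O)o[cH:8][cH:7][cH:6]1.C[C:3](CO)=[CH2:5]>>COC(=O)[C@@:9]12C(=O)O[C@@H:8]([CH:7]=[CH:6]1)[C@:3](C)(CO)[CH2:5]2`.

The forecaster thought at once of the ring as a four-carbon unit with C9 and C8 at its ends. As drawn, from left to right, this step is a Diels-Alder reaction of a 2-pyrone with an alkene. Partner A is `COC(=O)[c:9]1[cH:6][cH:7][cH:8]oc1=O`, which bears C6, C7, C8 and C9, and partner B is `[CH2:5]=[C:3](C)CO`, which bears C3 and C5.

The forecaster reasoned that the ester group on C9 would pull electrons out of the ring and, mistakenly, that it would make C9 the carbon most eager to accept them; in fact the ester makes C8 more electrophilic than C9. The ring oxygen was thought to feed electrons toward C8 from the other end. On the alkene, the forecaster judged that the methylene end C5 should push electrons outward, because the methyl and hydroxymethyl groups on C3 would support positive charge there. On the mistaken premise about the ester, C9 and C5 were expected to be the matched pair, so their distance at the transition state should be short. The forecaster expected C8-C3 to stay long, because that contact should be less favoured by the electrons, on the same premise, and hemmed in by the two groups on C3. The barrier was expected to pay for disturbing the pyrone ring and for bringing C3 into bonding distance. The forecaster reasoned that the ester group would repay only part of that cost. The forecaster concluded that the transition state would be central, since one new bond would have come a good way and neither would be near its final length.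

Now the price of the step. Barriers are counted from the separated molecules; unless something else is named they are given in electronic energy, in the gas phase, at ωB97M-V/def2-TZVP//B3LYP-D3(BJ)/def2-SVP. Bending the two molecules into their saddle-point shapes has its own cost: the electronic distortion energy of partner A at B3LYP-D3(BJ)/def2-SVP in the gas phase, 23.6 kcal/mol, is larger than that of partner B, 13.8 kcal/mol. Against that stands an electronic interaction energy of -24.2 kcal/mol between the two distorted partners at the transition state at B3LYP-D3(BJ)/def2-SVP in the gas phase. The 23.6 kcal/mol of electronic energy to distort partner A, the 13.8 kcal/mol of electronic energy to distort partner B and the electronic interaction energy of -24.2 kcal/mol between them add up to the barrier of 13.2 kcal/mol in electronic energy above the separated molecules at B3LYP-D3(BJ)/def2-SVP in the gas phase. The main figure for the climb is a barrier in electronic energy above the separated molecules at ωB97M-V/def2-TZVP//B3LYP-D3(BJ)/def2-SVP in the gas phase that comes to 18.9 kcal/mol. The blind forecast of 23.0 kcal/mol for the barrier in electronic energy above the separated molecules at ωB97M-V/def2-TZVP//B3LYP-D3(BJ)/def2-SVP in the gas phase was 4.1 kcal/mol too high. Over the whole step the calculation reaches a -32.3 kcal/mol reaction energy in electronic energy between the separate, relaxed molecules of the two sides at ωB97M-V/def2-TZVP//B3LYP-D3(BJ)/def2-SVP in the gas phase. The path has a single stage.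

Next, the two new bonds, one at a time. Take C9-C5, which joins the ester-bearing ring carbon to the methylene end of the alkene. The optimised structure has a C9-C5 distance of 2.28 Å at the transition state, on the way to a C9-C5 distance of 1.57 Å at the product end of the path. The blind forecast of 2.15 Å for C9-C5 at the transition state was 0.13 Å too short, which counts as a hit. Then there is C8-C3, which joins the ring carbon beside oxygen to the alkene carbon with the methyl and hydroxymethyl groups. Here the computed geometry has a C8-C3 distance of 2.14 Å, on the way to a C8-C3 distance of 1.56 Å at the product end of the path. The blind forecast of 2.55 Å for C8-C3 at the transition state was 0.41 Å too long.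

Distances are one measure, and electrons are another. By bond order is meant the Wiberg bond order in the IAO basis, by charge the IAO charge, at B3LYP-D3(BJ)/def2-SVP. The two new contacts carry C9-C5 with a bond order of 0.34 at the transition state and C8-C3 with a bond order of 0.40. In the ring, the saddle point has C6-C7 with a bond order of 1.52, C9-C6 with a bond order of 1.31 and C7-C8 with a bond order of 1.32. The old alkene link stands as C5-C3 with a bond order of 1.44.

Between the partners, the frontier orbitals are spaced like this: the gap from the HOMO of partner A to the LUMO of partner B at B3LYP-D3(BJ)/def2-SVP, 7.3 eV, is larger than the gap from the HOMO of partner B to the LUMO of partner A at B3LYP-D3(BJ)/def2-SVP, 4.4 eV. Across the forming bonds, partner A has taken up 0.10 e of charge at the transition state.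

How far along is the step at its saddle point? C9-C5 has made 36% of its change in bond order at the transition state, and C8-C3 has made 42% of its change in bond order. On average the two forming bonds stand at 39% of their change in bond order. The blind forecast that the transition state would be central does not hold: the saddle point is early.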